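Notes to self on one step, forecast first. The forecaster could see the structures, the bonds that change, the level and the medium. It could see none of the calculation's numbers: no energy, no distance, no bond order. The reaction as drawn: `CO[C:8](=O)[C@@:9]1(C)[CH:4]=[CH:6][C:5](C=O)=[CH:2]1>>CO[C:8](=O)[C@@H:4]1[C:9](C)=[CH:2][C:5](C=O)=[CH:6]1`.

As drawn, from left to right, this step is a [1,5]-sigmatropic shift of an acyl group around a cyclopentadiene ring.

Reading the drawing first. The ring has five carbons. C9 is the quaternary ring carbon, and it carries the methyl group and the ester group, whose carbonyl carbon is C8. C9 is bonded to C4 and C2 in the ring. The ring double bonds of the reactant are C4-C6 and C5-C2, and C5 carries the formyl group. On the right, C8 sits on C4, which now has one hydrogen, and the ring double bonds are C9-C2 and C6-C5. So C8-C4 forms and C8-C9 breaks. C9-C2 and C6-C5 each rise to a double bond, and C4-C6 and C5-C2 each drop to a single bond.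

Now the forecaster's line of thought. The forecaster pictured a bridged arrangement, with C8 partly bonded to C9 and C4 at once. It reasoned that an electron-poor carbonyl carbon would accept electron density from the pentadienyl fragment. The ester group should therefore migrate much more easily than an alkyl group. The forecaster argued that the alkoxy substituent would temper the electrophilicity of C8, and that a hydrogen or a formyl group should migrate more easily still. It expected a downhill step because the product would trade a quaternary carbon bearing two substituents for a methyl-substituted alkene and an ester on a methine. The transition state should therefore come early, with the forming C8-C4 bond longer than the breaking C8-C9 bond. The forecaster guessed one figure for the barrier and one distance for each partial bond.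

Now the calculation. Unless something else is named, an energy here is a free energy (harmonic, 1 M) at ωB97M-V/def2-TZVP on geometries from B3LYP-D3(BJ)/def2-SVP in the gas phase and a barrier is counted from the reactant at its lowest located minimum. For this step the calculation gives a barrier of 30.3 kcal/mol in free energy (harmonic, 1 M) above the reactant at its lowest located minimum at ωB97M-V/def2-TZVP//B3LYP-D3(BJ)/def2-SVP in the gas phase. The blind forecast of 26.0 kcal/mol for the barrier in free energy (harmonic, 1 M) above the reactant at its lowest located minimum at ωB97M-V/def2-TZVP//B3LYP-D3(BJ)/def2-SVP in the gas phase lies 4.3 kcal/mol under the calculated value. Next comes a reaction energy that comes to -3.2 kcal/mol in free energy (harmonic, 1 M) between the reactant and the product, each at its lowest located minimum at ωB97M-V/def2-TZVP//B3LYP-D3(BJ)/def2-SVP in the gas phase.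

On to the geometry, starting with the bond that goes. The reactant has C8-C9 measuring 1.54 Å at the reactant end of the path, and the optimised saddle point has C8-C9 measuring 1.89 Å at the transition state. The forecast of 2.05 Å for C8-C9 is 0.16 Å longer than the calculated value.

Then the bond that comes. The product has C8-C4 measuring 1.53 Å at the product end of the path, and the optimised saddle point has C8-C4 measuring 1.87 Å at the transition state. The forecast of 2.20 Å for C8-C4 is 0.33 Å longer than the calculated value. Side by side, C8-C4 at the transition state, 1.87 Å, and C8-C9, 1.89 Å, are about the same.

For the electronic side, a note on terms: charges are IAO charges and bond orders are Wiberg bond orders in the IAO basis, at B3LYP-D3(BJ)/def2-SVP. The two partial bonds show a C8-C4 bond order of 0.45 at the transition state and a C8-C9 bond order of 0.43. In the ring the calculation has a C9-C2 bond order of 1.33 and a C6-C5 bond order of 1.36. Beside them stand a C4-C6 bond order of 1.37 and a C5-C2 bond order of 1.38.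

What does the path look like as a whole? Along the path the bonds change in one stage. C8-C4 has covered 47% of the way to its product bond order at the transition state, and C8-C9 has covered 54% of the way to its product bond order. On average the two forming and breaking bonds stand at 50% of their change in bond order, with a synchronicity of 0.93 at the transition state. The blind forecast that the transition state would be early does not hold: the transition state is central.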